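What the forecaster had: the structures, the bonds that change, the level, the medium and what was asked. What it lacked: every number of the calculation.

The step as drawn: `Fc1cc(F)c[c:5]([B:2]2OCCO2)c1.C[C:3](=[O:9])[OH:6]>>Fc1cc(F)c[cH:5]c1.C[C:3]([O:9][B:2]1OCCO1)=[O:6]`. As drawn, from left to right, this step is a protonolysis of a carbon-boron bond by a carboxylic acid through a six-membered ring. Partner A is `Fc1cc(F)c[c:5]([B:2]2OCCO2)c1`, which bears B2 and C5, and partner B is `C[C:3](=[O:9])[OH:6]`, which bears H6, C3, O6 and O9.

Reading the drawing: in partner A, C5 is a carbon of a benzene ring that carries two fluorine atoms, each meta to C5. B2 belongs to a five-membered ring with two oxygen atoms. In partner B, C3 carries a methyl group, a double bond to O9 and a single bond to O6, and O6 carries H6. Two bonds form, B2-O9 and C5-H6, and two break, B2-C5 and H6-O6. On the drawing, C3-O9 drops to a single bond and O6-C3 gains double-bond character.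

The forecaster reasoned that the fluorine atoms would draw electron density from C5 and leave it a poorer proton acceptor. The forecaster reasoned that the ring oxygens would donate into the empty p orbital of B2, so O9 would bind it only weakly. The forecaster argued that proton transfer to carbon would be energetically demanding with no additional base at hand. The forecaster inferred a figure for the barrier from these points. The forecaster expected B2-C5 to be stretched from its equilibrium value at the transition state. The forecaster expected the forming B2-O9 to be a good way toward a full bond. The forecaster pictured the forming and breaking bonds as roughly in balance, and it concluded that the transition state would lie centrally along the path.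

Now the calculation. Two conventions for these notes: unless something else is named, an energy here is an electronic energy at ωB97M-V/def2-TZVP on geometries from B3LYP-D3(BJ)/def2-SVP in the gas phase, and a barrier is counted from the complex of the two partners. Also, by bond order is meant the Wiberg bond order in the IAO basis, by charge the IAO charge, at B3LYP-D3(BJ)/def2-SVP.

How high is the climb? One count gives a barrier of 16.8 kcal/mol in electronic energy above the separated molecules at B3LYP-D3(BJ)/def2-SVP in the gas phase. The other count is a barrier of 30.1 kcal/mol in electronic energy above the complex of the two partners at ωB97M-V/def2-TZVP//B3LYP-D3(BJ)/def2-SVP in the gas phase. The blind forecast of 32.0 kcal/mol for the barrier in electronic energy above the complex of the two partners at ωB97M-V/def2-TZVP//B3LYP-D3(BJ)/def2-SVP in the gas phase came out 1.9 kcal/mol too high, which counts as a hit. Over the whole step the calculation has a reaction energy of -14.5 kcal/mol in electronic energy between the minima at the two ends of the path at ωB97M-V/def2-TZVP//B3LYP-D3(BJ)/def2-SVP in the gas phase.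

On what each partner pays to reach its geometry at the top, the electronic distortion energy of partner A at B3LYP-D3(BJ)/def2-SVP in the gas phase, 50.2 kcal/mol, is larger than that of partner B, 38.7 kcal/mol. The other side of that ledger is an electronic interaction energy of -72.2 kcal/mol between the two distorted partners at the transition state at B3LYP-D3(BJ)/def2-SVP in the gas phase. On the orbitals, the gap from the HOMO of partner B to the LUMO of partner A at B3LYP-D3(BJ)/def2-SVP, 6.4 eV, is smaller than the gap from the HOMO of partner A to the LUMO of partner B at B3LYP-D3(BJ)/def2-SVP, 7.0 eV. Charge crosses between the partners: partner B has given up 0.15 e of charge at the transition state, and partner A has taken up 0.15 e of charge at the transition state.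

Next the geometry, bond by bond. The carbon-boron bond comes with B2-C5 at 1.56 Å at the reactant end of the path and B2-C5 at 1.80 Å at the transition state. The forecast of 1.92 Å for B2-C5 came out 0.12 Å too long, which counts as a hit. For the new bond to boron I note B2-O9 at 1.38 Å at the product end of the path and B2-O9 at 1.53 Å at the transition state. The forecast of 1.70 Å for B2-O9 came out 0.17 Å too long. Along the way of the hydrogen I note H6-O6 at 0.98 Å at the reactant end of the path, H6-O6 at 1.29 Å at the transition state and C5-H6 at 1.33 Å. Along the path H6-O6 and C5-H6 change together. Around the carboxyl carbon the optimised structure has a bond order of 1.50 for O6-C3 at the transition state and a bond order of 1.31 for C3-O9.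

Last question: how far has each bond come at the top? On boron, B2-O9 stands at 71% of its change in bond order, and B2-C5 stands at 40% of its change in bond order. On the hydrogen, C5-H6 stands at 43% of its change in bond order, and H6-O6 stands at 55% of its change in bond order. Across all of them, the four forming and breaking bonds have made 52% of their change in bond order on average. Along the path the bonds change in one stage. The blind forecast that the transition state would be central holds: this is a central transition state.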